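One position changes in this series: the group bonded to the carbonyl carbon. That carbon carries the reacting alkene on one side and, on the other, the group that varies. Five groups are tried there: vinyl, tert-butyl, 2-furyl, cyclopropyl and isopropyl. The carbonyl partners are `C=CC(=O)C=C` for the vinyl member, `C=CC(=O)C(C)(C)C` for the tert-butyl member, `C=CC(=O)c1ccco1` for the 2-furyl member, `C=CC(=O)C1CC1` for the cyclopropyl member and `C=CC(=O)C(C)C` for the isopropyl member. The other partner, `C#[N+][CH2-]`, stays the same throughout. Several things are open. How high is the barrier in each member? What else changes from one member to the next?

What do all five reactions have in common? The vinyl member can stand for the rest: `[CH:6]#[N+:3][CH2-:8].C=CC(=O)[CH:9]=[CH2:2]>>C=CC(=O)[C@@H:9]1[CH2:8][N:3]=[CH:6][CH2:2]1`. The labels on the reacting atoms are the same in all five members. In `[CH:6]#[N+:3][CH2-:8]` the chain runs C6, N3, C8. C6 is the end carbon with its one hydrogen, N3 is the formally positive nitrogen, and C8 is the formally negative methylene carbon. In `C=CC(=O)[CH:9]=[CH2:2]`, C9 is the alkene carbon bonded to the carbonyl carbon, and C2 is the methylene end of the same double bond. Two bonds form, C6-C2 and C8-C9, and C2-C9 drops to a single bond. The result is `C=CC(=O)[C@@H:9]1[CH2:8][N:3]=[CH:6][CH2:2]1`. The drawn product carries a five-membered ring with one nitrogen in it and a carbon-nitrogen double bond. The carbonyl group stays outside that ring, attached at C9.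

Where does the varied group stand relative to the reacting atoms? It belongs to none of C2, C6, N3, C8 or C9. The carbonyl carbon lies between it and C9, and C9 in turn lies between the carbonyl carbon and C2. On the other partner, nothing varies at all.

How do the five groups sort as drawn? The atom that joins each group to the carbonyl carbon gives two sets. In the vinyl and 2-furyl members this atom is a carbon of a double bond. In the 2-furyl member it is also a ring carbon next to the ring oxygen. In the vinyl member a second carbon-carbon double bond stands beside the carbonyl group and is still there in the product. In the tert-butyl, cyclopropyl and isopropyl members the joining atom is a saturated carbon. It bears three methyl groups in the tert-butyl member and two methyl groups and a hydrogen in the isopropyl member, and in the cyclopropyl member it is one corner of a three-membered ring. Two of the five groups are thus rings, one with five atoms and one with three.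

How high are the barriers, then, and do the two sets show in them? A word on the energies comes ahead of the answer: what follows is electronic energy at ωB97M-V/def2-TZVP on geometries from B3LYP-D3(BJ)/def2-SVP in the gas phase wherever nothing else is named, with each barrier counted from the separated molecules. Setting a group with a double bond beside a saturated one, the barrier in electronic energy above the separated molecules at ωB97M-V/def2-TZVP//B3LYP-D3(BJ)/def2-SVP in the gas phase for the vinyl member, -1.6 kcal/mol, is lower than that for the tert-butyl member, -0.2 kcal/mol. The two groups that are rings come next, and the barrier in electronic energy above the separated molecules at ωB97M-V/def2-TZVP//B3LYP-D3(BJ)/def2-SVP in the gas phase for the 2-furyl member, -1.5 kcal/mol, and that for the cyclopropyl member, -1.1 kcal/mol, are about the same. The isopropyl member comes out with a -0.8 kcal/mol barrier in electronic energy above the separated molecules at ωB97M-V/def2-TZVP//B3LYP-D3(BJ)/def2-SVP in the gas phase for the isopropyl member. Across the five members the calculation spans a range of 1.4 kcal/mol between the lowest and the highest value of the barrier in electronic energy above the separated molecules at ωB97M-V/def2-TZVP//B3LYP-D3(BJ)/def2-SVP in the gas phase in the series. Next to it stands a range of 1.1 kcal/mol between the lowest and the highest value of the barrier in electronic energy above the separated molecules at B3LYP-D3(BJ)/def2-SVP in the gas phase in the series.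

Which other quantity changes from member to member? Start with the reaction energy: how do the products of the five reactions compare with their separated reactants? In rising order of the reaction energy in electronic energy between the separate, relaxed molecules of the two sides at ωB97M-V/def2-TZVP//B3LYP-D3(BJ)/def2-SVP in the gas phase: the 2-furyl member, -77.1 kcal/mol, and the cyclopropyl member, -77.1 kcal/mol, and the tert-butyl member, -76.8 kcal/mol, and the vinyl member, -76.7 kcal/mol, and the isopropyl member, -76.6 kcal/mol, about the same.

How far has each new bond come at the transition state? For this question and the next, by bond order is meant the Wiberg bond order in the IAO basis, by charge the IAO charge, at B3LYP-D3(BJ)/def2-SVP. In the vinyl member, C6-C2 stands at 22% of its change in bond order at the transition state of the vinyl member, and C8-C9 stands at 10% of its change in bond order. Turning to the tert-butyl member, C6-C2 stands at 24% of its change in bond order at the transition state of the tert-butyl member, and C8-C9 stands at 12% of its change in bond order. In the 2-furyl member, C6-C2 stands at 23% of its change in bond order at the transition state of the 2-furyl member, and C8-C9 stands at 11% of its change in bond order. The cyclopropyl member has this: C6-C2 stands at 22% of its change in bond order at the transition state of the cyclopropyl member, and C8-C9 stands at 11% of its change in bond order. In the isopropyl member, C6-C2 stands at 23% of its change in bond order at the transition state of the isopropyl member, and C8-C9 stands at 12% of its change in bond order. As for the place of the saddle point on the path, the transition state is early in all five members.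

And the charges on the two alkene carbons at the transition state, C2 and C9, the atoms nearest the varied group among those that react? The vinyl member carries -0.22 e on C2 at the transition state of the vinyl member and -0.24 e on C9. In the tert-butyl member the calculation places -0.22 e on C2 at the transition state of the tert-butyl member and -0.25 e on C9. The 2-furyl member has -0.23 e on C2 at the transition state of the 2-furyl member and -0.24 e on C9. For the cyclopropyl member there are -0.23 e on C2 at the transition state of the cyclopropyl member and -0.24 e on C9. The isopropyl member, in its turn, carries -0.23 e on C2 at the transition state of the isopropyl member and -0.25 e on C9.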